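Student: What happens to the bonds when this diazo ester meets this alkyne, and how high is the barrier?

Tutor: Let us read the drawing with care. The step as drawn is `COC(=O)[CH:2]=[N+:6]=[N-:3].c1cncc(C[C:4]#[CH:9])c1>>COC(=O)[C@H:2]1[N:6]=[N:3][CH:9]=[C:4]1Cc1cccnc1`. In the diazo compound, C2 carries one hydrogen and the ester group, whose carbonyl carbon is bonded directly to C2. C2 is joined by a double bond to N6, and N6 is joined to the end nitrogen N3. N6 has the positive formal charge and N3 the negative one. In the alkyne, C9 is the end carbon and carries a hydrogen, while C4 carries the methylene group, which links on to the pyridine ring. None of the atoms of that ring has a label.

Now compare the two sides. C2-C4 is a new bond, and N3-C9 is a new bond. C2-N6 drops to a single bond. C4-C9 is a triple bond on the left and a double bond on the right. N6-N3 is drawn as a double bond on both sides. The product holds a ring of five atoms. Going round it, we meet C2, N6, N3, C9 and C4. Both formal charges are gone. In the product, C2 has four different neighbours: its hydrogen, the ester group, N6 and C4.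

The step drawn here, read from left to right, is a 1,3-dipolar cycloaddition of a diazo compound to an alkyne.

The path runs in one stage.

For the energies, unless something else is named, barriers are counted from the complex of the two partners and given in electronic energy, in the gas phase, at B3LYP-D3(BJ)/def2-SVP. For the bonds, the charges are IAO charges and the bond orders are of Wiberg's kind, in the IAO basis.

Where on the path does the transition state lie? The transition state comes at 35% of the stretch of the path in which the bonds change. How far have the bond changes come there? Judged by how far the bond changes have come at the transition state, 29% on average (under 40% early, over 60% late), the transition state is early; the per cent of the stretch says where it lies on the way, which is another measure. And how high is the transition state? The climb comes out as a barrier of 22.5 kcal/mol above the complex of the two partners, in electronic energy at B3LYP-D3(BJ)/def2-SVP in the gas phase. Beside it stands a barrier of 25.9 kcal/mol above the complex of the two partners, in electronic energy at ωB97M-V/def2-TZVP//B3LYP-D3(BJ)/def2-SVP in the gas phase.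

At the transition state the reacting atoms form a ring of five atoms. The ester group on C2 is s-trans there: its carbonyl oxygen lies on the side of its bond to C2 away from the double bond C2-N6.

Now look at C2-C4 and N3-C9. 52% into the stretch of the path in which the bonds change, the electronic energy at B3LYP-D3(BJ)/def2-SVP in the gas phase stands at 17.3 kcal/mol above the complex of the two partners; C2-C4 is 2.07 Å long (bond order 0.54), N3-C9 is 2.02 Å long (0.56).

Stay with C2-C4 and N3-C9. 98% into that stretch the energy stands at -31.0 kcal/mol; C2-C4 is 1.57 Å long (bond order 0.95), N3-C9 is 1.55 Å long (1.02).

At 98% of that stretch the path is not yet at its end: the energy there lies 7.2 kcal/mol above the minimum at the product end of the path. The calculation gives a reaction energy of -38.2 kcal/mol between the minima at the two ends of the path, in electronic energy at B3LYP-D3(BJ)/def2-SVP in the gas phase.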